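Consider what the drawing of this case offers before any energy enters. In `C/[N:8]=[CH:4]/[CH:3]=[C:5](\[CH3:1])C1CCCC1` the carbon C5 bears a methyl group, whose carbon is C1, and a cyclopentyl group, and it is doubly bonded to C3. C3 and C4 each carry one hydrogen, and C4 is doubly bonded to N8, which bears a second methyl group and no hydrogen. The cyclopentyl group is a ring of five carbons, and none of its bonds stands among those that change. The whole step reads `C/[N:8]=[CH:4]/[CH:3]=[C:5](/C1CCCC1)[CH3:1]>>C[NH:8]/[CH:4]=[CH:3]\[C:5](C1CCCC1)=[CH2:1]`.

The step drawn here, read from left to right, is a [1,5] sigmatropic shift of hydrogen from a methyl group, cis to the imine carbon and facing the lone pair of nitrogen, to the nitrogen of a 1-azadiene, giving a dienamine.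

As drawn, H1-C1 breaks and H1-N8 forms. Along the chain between these atoms, C1-C5 rises to a double bond, C5-C3 drops to a single bond, C3-C4 rises to a double bond and C4-N8 drops to a single bond. In `[CH2:1]=[C:5](/[CH:3]=[CH:4]\[NH:8]C)C1CCCC1` C1 is a methylene end and N8 carries the former H1 beside its methyl group.

The forecaster reasoned that H1 would pass through a cyclic arrangement with a single transition state, and that the profile would rise to one maximum with no intermediate. The forecaster judged the reaction to be close to thermoneutral, so the transition state should lie near the midpoint of the path. The forecaster expected the breaking and forming bonds to change together, with neither clearly leading. The forecaster argued that a carbon-hydrogen bond must be stretched before the new bond compensates, and it expected the barrier to carry that cost.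

The calculation can now speak to each of these matters. For what follows, unless something else is named, an energy here is an electronic energy at B3LYP-D3(BJ)/def2-SVP in the gas phase and a barrier is counted from the minimum at the reactant end of the path. The bond orders are of Wiberg's kind, in the IAO basis and the charges are IAO charges.

For H1 and its two partners C1 and N8, the point at 3% of the stretch of the path in which the bonds change has an electronic energy at B3LYP-D3(BJ)/def2-SVP in the gas phase of 9.0 kcal/mol above the minimum at the reactant end of the path, with 1.94 Å for H1-N8 (bond order 0.05), 1.10 Å for H1-C1 (0.88).

Where does the transition state lie? The transition state lies at 46% of the stretch of the path in which the bonds change. The blind forecast that the transition state would be central holds: at the transition state the two forming and breaking bonds stand, on average, at 53% of their change in bond order; under 40% counts as early and over 60% as late, so it is central; the per cent of the stretch measures something else, the place on the way.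

The height of that saddle point is the next matter. For the climb to the transition state the calculation gives a 29.4 kcal/mol barrier in electronic energy above the minimum at the reactant end of the path at ωB97M-V/def2-TZVP//B3LYP-D3(BJ)/def2-SVP in the gas phase. Along the path itself the climb comes to a 25.6 kcal/mol barrier in electronic energy above the minimum at the reactant end of the path at B3LYP-D3(BJ)/def2-SVP in the gas phase. The blind forecast of 34.0 kcal/mol for the barrier in electronic energy above the minimum at the reactant end of the path at B3LYP-D3(BJ)/def2-SVP in the gas phase proved 8.4 kcal/mol too high.

Do H1-C1 and H1-N8 change together or one after the other? H1-N8 is half changed at 46% of the stretch of the path in which the bonds change, and H1-C1 is half changed at 44% of that stretch. H1-C1 and H1-N8 are about equally far along at the transition state. The blind forecast that the two bonds would change together along the path is left without a verdict here.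

On the shape of the profile, the forecast that the path would run in one stage holds: the path runs in one stage.

Beyond the transition state, at H1 once more, the point at 77% of the stretch of the path in which the bonds change has an electronic energy at B3LYP-D3(BJ)/def2-SVP in the gas phase of 14.7 kcal/mol above the minimum at the reactant end of the path, with 1.03 Å for H1-N8 (bond order 0.79), 1.80 Å for H1-C1 (0.09).

At 77% of that stretch the path is not yet at its end: the energy there lies 10.4 kcal/mol above the minimum at the product end of the path. The step carries a reaction energy that comes to 4.3 kcal/mol in electronic energy between the minima at the two ends of the path at B3LYP-D3(BJ)/def2-SVP in the gas phase. At this level and between these minima, the step lies further uphill than the forecaster's guess of close to thermoneutral.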